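`O=[c:9]1[nH][o:4][c:5](O)[cH:7]1`

The bonds that change in this fragmentation lie in a ring of four atoms: O4, C5, C7 and C9. In the reactant `O=[c:9]1[nH][o:4][c:5](O)[cH:7]1` these four belong to a five-membered ring whose fifth member is the nitrogen atom, placed between C9 and O4. C9 carries the exocyclic carbonyl oxygen, C5 carries a hydroxyl group, and C7 carries a hydrogen atom. The products are the hydroxy-substituted alkyne `O[C:5]#[CH:7]` and the three-membered ring `O=[C:9]1N[O:4]1`.

Reading the two sides against each other gives the list of events. C5-O4 breaks. C9-C7 breaks. C9-O4 forms, and this closes the three-membered ring of C9, nitrogen and O4. The carbon pair C5-C7 stays joined and is drawn as a triple bond in the alkyne. The whole change reads `O=[c:9]1[nH][o:4][c:5](O)[cH:7]1>>O[C:5]#[CH:7].O=[C:9]1N[O:4]1`.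

Three questions remain open once the structures have been read. How high does the path go? Where along the path does the transition state lie? Do the two bonds that break give way at one time, or one after the other? The discussion takes them as the path presents them, from the reactant end to the product end, and it stays within what the calculation shows for this single case.

Two conventions are needed beforehand. For the energies, what follows is electronic energy at B3LYP-D3(BJ)/def2-SVP in the gas phase wherever nothing else is named, with each barrier counted from the minimum at the reactant end of the path. For the bonding descriptors, by bond order is meant the Wiberg bond order in the IAO basis, by charge the IAO charge.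

The place to look at on the way up is the top of the profile, where the contact between C9 and O4 and the two ring bonds that are given up can be inspected side by side. The calculation gives that at 68% of the stretch of the path in which the bonds change the electronic energy at B3LYP-D3(BJ)/def2-SVP in the gas phase is 115.3 kcal/mol above the minimum at the reactant end of the path, with C9-O4 at 1.53 Å (bond order 0.65), C9-C7 at 1.68 Å (0.64), C5-O4 at 2.32 Å (0.10). This point is the saddle point of the step, and the calculation accordingly gives a 115.3 kcal/mol barrier in electronic energy above the minimum at the reactant end of the path at B3LYP-D3(BJ)/def2-SVP in the gas phase. A single-point evaluation on the same geometry gives a 113.6 kcal/mol barrier in electronic energy above the minimum at the reactant end of the path at ωB97M-V/def2-TZVP//B3LYP-D3(BJ)/def2-SVP in the gas phase.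

As for the sequence of the two cleavages, the calculation finds that along the path C5-O4 changes before C9-C7. The relation of the forming bond to either cleavage is left open by the calculation, and nothing is claimed about it in this discussion.

What remains is the product end of the stretch. There the quantities to inspect are the closure of the three-membered ring and the separation of the alkyne carbons from it. The calculation gives that at 99% of the stretch of the path in which the bonds change the electronic energy at B3LYP-D3(BJ)/def2-SVP in the gas phase is 102.3 kcal/mol above the minimum at the reactant end of the path, with C9-O4 at 1.35 Å (bond order 0.97), C9-C7 at 2.19 Å (0.15), C5-O4 at 2.61 Å (0.01).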